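The question is how high the barrier is for each of the two orientations in which the azide `COC(=O)N=[N+]=[N-]` can add to the alkene `C/C=C/CCC`, and whether the two can be told apart.

The answer starts from the structures as drawn, here with their labels: `COC(=O)[N:7]=[N+:8]=[N-:6]` and `CCC/[CH:5]=[CH:2]/C`. In the azide the three nitrogens form a chain. N7 bears the ester group, N8 stands in the middle with the formal positive charge, and N6 is the bare terminal nitrogen with the formal negative charge. In the alkene, C2 and C5 share the double bond, which is drawn trans. C2 carries a methyl group and one hydrogen, and C5 carries a propyl chain and one hydrogen. Each end of the nitrogen chain can bond to either alkene carbon, and this gives the fork.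

Path 1 is drawn as `COC(=O)[N:7]=[N+:8]=[N-:6].CCC/[CH:5]=[CH:2]/C>>CCC[C@@H:5]1[N:6]=[N:8][N:7](C(=O)OC)[C@H:2]1C`. Here N7-C2 forms and N6-C5 forms, with the ester-bearing nitrogen on the methyl-bearing carbon and the bare nitrogen on the propyl-bearing carbon. Path 2 is drawn as `COC(=O)[N:7]=[N+:8]=[N-:6].CCC/[CH:5]=[CH:2]/C>>CCC[C@@H:5]1[N:7](C(=O)OC)[N:8]=[N:6][C@H:2]1C`. Here N7-C5 forms and N6-C2 forms, with the partners swapped. Both paths close a five-membered ring of three nitrogens and two carbons: `CCC[C@@H:5]1[N:6]=[N:8][N:7](C(=O)OC)[C@H:2]1C` on path 1 and `CCC[C@H:5]1[C@H:2](C)[N:6]=[N:8][N:7]1C(=O)OC` on path 2. On both paths C2-C5 drops to a single bond and N7-N8 drops to a single bond. The two products differ in which carbon stands next to N7: C2 with its methyl group on path 1, C5 with its propyl chain on path 2.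

From the structures the forecaster reasoned that methyl and propyl would act as nearly interchangeable weak alkyl donors. It judged that neither alkene carbon would be markedly more nucleophilic than the other. It argued that the ester-bearing end of the azide would sit more easily beside methyl than beside propyl, and that the propyl chain would rotate away at small cost. The forecaster judged that the two barriers would be effectively the same.

What follows is electronic energy at ωB97M-V/def2-TZVP on geometries from B3LYP-D3(BJ)/def2-SVP in the gas phase, with each barrier counted from the separated molecules, wherever nothing else is named. On the two barriers, the blind forecast that the two barriers would come out about the same holds: the barrier in electronic energy above the separated molecules at ωB97M-V/def2-TZVP//B3LYP-D3(BJ)/def2-SVP in the gas phase on path 2, 20.4 kcal/mol, and that on path 1, 20.3 kcal/mol, are about the same.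

Next come the two transition states. On either path the reacting atoms form a ring of five atoms there. Bond orders are Wiberg bond orders in the IAO basis, at B3LYP-D3(BJ)/def2-SVP. For path 1, N7-C2 has covered 28% of the way to its product bond order at the transition state of path 1, and N6-C5 has covered 36% of the way to its product bond order. For path 2, N7-C5 has covered 28% of the way to its product bond order at the transition state of path 2, and N6-C2 has covered 35% of the way to its product bond order. Seen side by side, the two paths are about the same in the mean share of their change in bond order that the two forming bonds have made and the synchronicity, all at the transition state. As for the position of these saddle points along the reaction, the transition state is early in both paths.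

The question asked whether the two orientations can be told apart, and this comes down to the gap between the barriers: the barrier in electronic energy above the separated molecules at ωB97M-V/def2-TZVP//B3LYP-D3(BJ)/def2-SVP in the gas phase of path 1 and that of path 2 lie 0.1 kcal/mol apart, which counts as about the same. Path 1 and path 2 lie too close to name a winner.

Turning to the two ring products, the reaction energy in electronic energy between the separate, relaxed molecules of the two sides at ωB97M-V/def2-TZVP//B3LYP-D3(BJ)/def2-SVP in the gas phase on path 2, -33.9 kcal/mol, and that on path 1, -34.0 kcal/mol, are about the same. For the barriers once more, the barrier in electronic energy above the separated molecules at B3LYP-D3(BJ)/def2-SVP in the gas phase on path 2, 13.2 kcal/mol, and that on path 1, 13.0 kcal/mol, are about the same.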